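The drawing holds everything needed to begin: `Br/[CH:8]=[CH:5]/[CH:1]=[CH2:2].COC(=O)[C:7](CO)=[CH2:6]>>COC(=O)[C@@:7]1(CO)[C@H:8](Br)[CH:5]=[CH:1][CH2:2][CH2:6]1`. C8 carries the bromine, and its neighbour C5 carries a hydrogen. C7 carries the ester group and the hydroxymethyl group, while C2 and C6 are bare methylene ends.

Which bonds must change? C2-C6 and C8-C7 form, and a ring of six carbons closes. C1-C5 rises to a double bond. C2-C1, C5-C8 and C6-C7 each drop to a single bond. The step drawn here, read from left to right, is a Diels-Alder reaction. The transition state of this path is exo, with the ester carbonyl group s-cis to the C6-C7 double bond.

How high should the climb be, and how far downhill should the step run? The forecaster reasoned that the ester group should lower the empty orbital of the dienophile. It reasoned that the bromine should raise the occupied orbital of the diene. The forecaster expected the bromine and the two groups on C7 to get in each other's way, and that contact should push the barrier above that of plain partners. The forecaster expected the step to run downhill on the strength of its new sigma bonds. It reasoned that a quaternary C7 beside the bromine-bearing C8 and the lost conjugation of the acrylate should leave the step somewhat less downhill than for unsubstituted partners.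

What does the saddle point cost? Unless the sentence names something else, read every energy as electronic energy at ωB97M-V/def2-TZVP on geometries from B3LYP-D3(BJ)/def2-SVP in the gas phase and every barrier as measured from the separated molecules. For this saddle point the calculation gives a 17.9 kcal/mol barrier at ωB97M-V/def2-TZVP//B3LYP-D3(BJ)/def2-SVP in the gas phase, in electronic energy, above the separated molecules. The blind forecast of 22.0 kcal/mol for the barrier in electronic energy above the separated molecules at ωB97M-V/def2-TZVP//B3LYP-D3(BJ)/def2-SVP in the gas phase was 4.1 kcal/mol too high.

What do other levels make of the same structures? On the geometries optimised at B3LYP-D3(BJ)/def2-SVP, the saddle point's and those of the minima on both sides, the barrier in electronic energy above the separated molecules in the gas phase comes to 9.0 kcal/mol at B3LYP-D3(BJ)/def2-SVP, 9.5 kcal/mol at B3LYP-D3(BJ)/6-31G(d), 7.6 kcal/mol at PBE0-D3(BJ)/def2-SVP and 17.9 kcal/mol at ωB97M-V/def2-TZVP.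

How far does each move from the level that supplied the geometries? From B3LYP-D3(BJ)/def2-SVP to B3LYP-D3(BJ)/6-31G(d)//B3LYP-D3(BJ)/def2-SVP the barrier, counted from the separated molecules, moves by 0.5 kcal/mol: the two values count as about the same; both barriers are in electronic energy in the gas phase. From B3LYP-D3(BJ)/def2-SVP to PBE0-D3(BJ)/def2-SVP//B3LYP-D3(BJ)/def2-SVP the barrier, counted from the separated molecules, falls by 1.4 kcal/mol; both barriers are in electronic energy in the gas phase.

Where does the step lead? The step has a reaction energy of -38.7 kcal/mol at ωB97M-V/def2-TZVP//B3LYP-D3(BJ)/def2-SVP in the gas phase, in electronic energy, between the minima at the two ends of the path. Its path also carries a reaction energy of -35.2 kcal/mol at B3LYP-D3(BJ)/def2-SVP in the gas phase, in electronic energy, between the minima at the two ends of the path. The calculation adds a reaction energy of -47.8 kcal/mol at ωB97M-V/def2-TZVP//B3LYP-D3(BJ)/def2-SVP in the gas phase, in electronic energy, between the separate, relaxed molecules of the two sides. The blind forecast of -34.0 kcal/mol for the reaction energy in electronic energy between the separate, relaxed molecules of the two sides at ωB97M-V/def2-TZVP//B3LYP-D3(BJ)/def2-SVP in the gas phase was 13.8 kcal/mol too high.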